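A: Here is the step: `C[C@@:6]1(C(F)(F)F)[CH:9]=[CH:8][C:1]1=O>>C/[C:6](C(F)(F)F)=[CH:9]/[CH:8]=[C:1]=O`. C1-C6 breaks. No new bond joins two atoms that were unbonded in the reactant. C1-C8 rises to a double bond, C9-C6 rises to a double bond, and C8-C9 drops to a single bond. The step drawn here, read from left to right, is an electrocyclic ring opening of a cyclobutenone to a vinylketene.

B: What sits on the reacting atoms?

A: C6 carries a methyl group and a trifluoromethyl group, and it is bonded to both C1 and C9. C1 carries the carbonyl oxygen. C8 and C9 hold one hydrogen each. The drawn reactant has a four-membered ring.

B: One convention before we go on: charges are IAO charges and bond orders are Wiberg bond orders in the IAO basis, at B3LYP-D3(BJ)/def2-SVP. How far has C1-C6 stretched at the transition state, and how far have the three other bonds moved? Does charge gather on either end of the breaking bond? How high is the barrier, and where does the step end?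

A: Take the length. The optimised structures have C1-C6 at 1.59 Å at the reactant end of the path and C1-C6 at 2.19 Å at the transition state.

B: How does that stretch read in bond orders?

A: The calculation has a bond order of 0.36 for C1-C6. C1-C6 stands at 63% of its change in bond order.

B: And the three bonds that change from single to double or from double to single in the drawing?

A: The same structure shows a bond order of 1.32 for C1-C8, a bond order of 1.31 for C9-C6 and a bond order of 1.46 for C8-C9.

B: Where does that put the transition state between reactant and product? In how many stages do the bonds change?

A: The transition state is late, and along the path the bonds change in one stage.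

B: Now the charges. Which end of the breaking bond takes up electrons?

A: C1 has a charge of 0.38 e on C1 at the reactant end of the path and a charge of 0.41 e on C1 at the transition state. C6 has a charge of -0.06 e on C6 at the reactant end of the path and a charge of -0.13 e on C6 at the transition state.

B: That leaves the energy. How high is the climb?

A: Unless something else is named, an energy here is a free energy (low modes after Grimme, 1 atm) at ωB97M-V/def2-TZVP on geometries from B3LYP-D3(BJ)/def2-SVP in the gas phase and a barrier is counted from the minimum at the reactant end of the path. For this ring opening the calculation puts the climb at a 27.0 kcal/mol barrier in free energy (low modes after Grimme, 1 atm) above the minimum at the reactant end of the path at ωB97M-V/def2-TZVP//B3LYP-D3(BJ)/def2-SVP in the gas phase.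

B: And where does the path end, with `C/C(=C/C=C=O)C(F)(F)F` as the product?

A: The step closes with a -1.9 kcal/mol reaction energy in free energy (low modes after Grimme, 1 atm) between the minima at the two ends of the path at ωB97M-V/def2-TZVP//B3LYP-D3(BJ)/def2-SVP in the gas phase.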